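Looking at `CC(C)C[C@H:6]([O:1][CH:4]=[CH2:9])[CH:5]=[CH2:3]` on the board, the forecaster thought at once of a sigmatropic shift through a ring of the reacting atoms. We can read the bookkeeping off the drawing ourselves. O1 links the vinyl group at C4 to C6, and C6 carries the isobutyl chain and the second vinyl group. C9-C3 forms, O1-C6 breaks. C4-O1 rises to a double bond, C6-C5 rises to a double bond. C9-C4 drops to a single bond, C5-C3 drops to a single bond. What comes out is the aldehyde `CC(C)C/[CH:6]=[CH:5]\[CH2:3][CH2:9][CH:4]=[O:1]`.

Now the reasoning toward the guesses. The forecaster reasoned that the isobutyl group on C6 should stabilise positive character developing there as the bond to oxygen stretches. It reasoned that this should make the carbon-oxygen separation advanced, while the carbon-carbon gap should stay long. The forecaster argued that the cis alkene would demand a pseudo-axial place for the isobutyl group in the chair, and that this cost should cancel part of the electronic gain. The barrier was therefore expected to lie close to that of a plain allyl vinyl ether. The forecaster judged that bond making and bond breaking would both stand about midway, and it concluded that the transition state should be central.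

Let us walk through what the calculation has. The reacting atoms form a ring of six atoms in a chair at the saddle point, and the vibrational analysis there yields a single imaginary frequency of 397i cm-1. We start with the bond that forms. The optimised structure has a C9-C3 distance of 2.39 Å at the transition state, on the way to a C9-C3 distance of 1.54 Å at the product end of the path. On that distance, the blind forecast of 2.30 Å for C9-C3 at the transition state was 0.09 Å too short, which counts as a hit.

Then the bond to oxygen. It starts from an O1-C6 distance of 1.44 Å at the reactant end of the path, and at the saddle point we find an O1-C6 distance of 1.95 Å at the transition state. The forecast of 1.98 Å for O1-C6 was 0.03 Å too long, which counts as a hit.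

How far along are the two bonds in electronic terms? A word on conventions here: the bond orders are of Wiberg's kind, in the IAO basis and the charges are IAO charges, at B3LYP-D3(BJ)/def2-SVP. We find C9-C3 with a bond order of 0.29 at the transition state and O1-C6 with a bond order of 0.41. Expressed as progress, C9-C3 has covered 30% of the way to its product bond order, and O1-C6 has covered 55% of the way to its product bond order. In the calculation, on average the two forming and breaking bonds stand at 42% of their change in bond order. The four bonds of the ring that only change their order can go on the board as well: C4-O1 with a bond order of 1.39, C6-C5 with a bond order of 1.34. Next to them stand C9-C4 with a bond order of 1.54 and C5-C3 with a bond order of 1.57. As to where the saddle point lies along the way, the blind forecast that the transition state would be central holds: the saddle point is central.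

What remains is the height of the climb, and for that we need a convention for the energies: the level is ωB97M-V/def2-TZVP//B3LYP-D3(BJ)/def2-SVP in the gas phase and the energies are given in electronic energy, unless something else is named; a barrier is counted from the reactant at its lowest located minimum. The overall change from ether to aldehyde is a reaction energy in electronic energy between the separate, relaxed molecules of the two sides at ωB97M-V/def2-TZVP//B3LYP-D3(BJ)/def2-SVP in the gas phase that comes to -16.4 kcal/mol. For the climb itself, we write down all the methods side by side: on the geometries optimised at B3LYP-D3(BJ)/def2-SVP, the saddle point's and those of the minima on both sides, the barrier in electronic energy above the reactant at its lowest located minimum in the gas phase comes to 27.7 kcal/mol at B3LYP-D3(BJ)/def2-SVP, 28.6 kcal/mol at B3LYP/6-31G(d), 26.0 kcal/mol at B3LYP-D3(BJ)/6-31G(d), 26.4 kcal/mol at B3LYP-D3(BJ)/def2-TZVP and 33.6 kcal/mol at ωB97M-V/def2-TZVP. Against that final entry, the blind forecast of 28.5 kcal/mol for the barrier in electronic energy above the reactant at its lowest located minimum at ωB97M-V/def2-TZVP//B3LYP-D3(BJ)/def2-SVP in the gas phase was 5.1 kcal/mol too low.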